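Exam question: by what path does the step `[cH:5]1[cH:4][cH:7][n:3][n:6][cH:8]1.CO/[CH:1]=[CH:2]/C#N>>CO[C@H:1]1[C@@H:7]2[CH:4]=[CH:5][C@@H:8]([N:6]=[N:3]2)[C@@H:2]1C#N` run, where does its transition state lie, and how high is its barrier?

In the six-membered ring, C7 carries a hydrogen and stands next to N3, while C8 carries a hydrogen and stands next to N6; C4 and C5 lie between C7 and C8 on the far side from the nitrogens. On the alkene, C1 bears the methoxy group and C2 bears the cyano group. Two bonds form: C7-C1 and C8-C2. As drawn, C1-C2 drops to a single bond, N3-N6 rises to a double bond, and C5-C4 rises to a double bond. As drawn, from left to right, this step is a Diels-Alder reaction of an azine with an alkene or allene.

From the structures one would expect the ring to act as the electron-deficient partner and the alkene to supply the electrons. The forecaster reasoned that the oxygen lone pair on C1 would make C2 the electron-rich end of the alkene. C7 and C8 were thought to be equivalent acceptors, each flanked by a ring nitrogen. The forecaster concluded that C8-C2 should change before C7-C1, in a single passage with no discrete intermediate. The forecaster judged the loss of the ring's aromatic stabilisation to be costly, and it expected a barrier to match. The forecaster reasoned that the transition state should be central, because the ring's stabilisation would already be going while the new bonds would still be unfinished.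

Energies and bond orders enter here. The setting, unless another is named: electronic energy, B3LYP-D3(BJ)/def2-SVP, the gas phase, with a barrier measured from the complex of the two partners. The bond orders are of Wiberg's kind, in the IAO basis. The atoms to watch are C7, C1, C8 and C2. 4% of the way along the stretch of the path in which the bonds change, the electronic energy at B3LYP-D3(BJ)/def2-SVP in the gas phase lies 18.0 kcal/mol above the complex of the two partners; C7-C1 measures 2.56 Å (bond order 0.06), C8-C2 measures 2.53 Å (0.05).

How many stages does the path have? The blind forecast that the path would run in one stage holds: the path runs in one stage.

Where does the transition state lie? The transition state comes at 56% of the stretch of the path in which the bonds change. The blind forecast that the transition state would be central holds: judged by how far the bond changes have come at the transition state, 50% on average (under 40% early, over 60% late), the transition state is central; the per cent of the stretch says where it lies on the way, which is another measure.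

How high is the pass there? The calculation arrives at a barrier that comes to 39.8 kcal/mol above the complex of the two partners, in electronic energy at ωB97M-V/def2-TZVP//B3LYP-D3(BJ)/def2-SVP in the gas phase. The path's own energies give a barrier that comes to 39.4 kcal/mol above the complex of the two partners, in electronic energy at B3LYP-D3(BJ)/def2-SVP in the gas phase. The blind forecast of 28.0 kcal/mol for the barrier in electronic energy above the complex of the two partners at B3LYP-D3(BJ)/def2-SVP in the gas phase proved 11.4 kcal/mol too low.

Do C7-C1 and C8-C2 change together or one after the other? C7-C1 reaches half of its change at 59% of the stretch of the path in which the bonds change, and C8-C2 reaches half of its change at 54% of that stretch. The blind forecast that C8-C2 would change before C7-C1 along the path stays open: the calculation does not settle it.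

Back on the path, the atoms to look at are again C7, C1, C8 and C2. 75% of the way along the stretch of the path in which the bonds change, the electronic energy at B3LYP-D3(BJ)/def2-SVP in the gas phase lies 33.1 kcal/mol above the complex of the two partners; C7-C1 measures 1.93 Å (bond order 0.65), C8-C2 measures 1.83 Å (0.73). At 75% of that stretch the path is not yet at its end: the energy there lies 20.0 kcal/mol above the minimum at the product end of the path. The step has a 13.1 kcal/mol reaction energy between the minima at the two ends of the path, in electronic energy at B3LYP-D3(BJ)/def2-SVP in the gas phase. On the same geometries the more reliable ωB97M-V/def2-TZVP gives this step a reaction energy of +5.2 kcal/mol.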